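`O=[CH:6][OH:4].[H]/[N:9]=[N:5]\N=C`

Six atoms make up the ring at the saddle point of this step: C6, H6, N5, N9, H4 and O4, in that order around it. Going in are `O=[CH:6][OH:4]` and `[H]/[N:9]=[N:5]\N=C`; coming out are `O=[C:6]=[O:4]` and `C=N[NH:5][NH2:9]`. Note to self, read the drawn structures properly. Two bonds break, C6-H6 and O4-H4, and two form, H6-N5 and H4-N9. In the same step C6-O4 rises to a double bond and N5-N9 drops to a single bond. Both hydrogens of the acid move over to the nitrogen pair, one to each nitrogen. N9 already carries a hydrogen and N5 carries none, so the product has two hydrogens on N9 and one on N5.

The saddle point and the minima on both sides were optimised at B3LYP-D3(BJ)/def2-SVP in gas phase. Every other level here is a single point on those geometries. How high does the saddle point stand above the two separated molecules? And how far does that number differ from one level to another on these very structures?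

For everything below, barriers are counted from the separated molecules; unless something else is named they are given in electronic energy, in the gas phase, at B3LYP-D3(BJ)/def2-SVP. The starting figure for this step is a barrier of 26.7 kcal/mol in electronic energy above the separated molecules at B3LYP-D3(BJ)/def2-SVP in the gas phase. Next comes a barrier of 30.1 kcal/mol in electronic energy above the separated molecules at B3LYP/def2-SVP//B3LYP-D3(BJ)/def2-SVP in the gas phase. Changing both the name of the method and the basis set, the calculation gives a barrier of 44.0 kcal/mol in electronic energy above the separated molecules at M06-2X/def2-TZVP//B3LYP-D3(BJ)/def2-SVP in the gas phase. The last single point on the list yields a barrier of 44.3 kcal/mol in electronic energy above the separated molecules at ωB97M-V/def2-TZVP//B3LYP-D3(BJ)/def2-SVP in the gas phase.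

What about the two ends of the step, the relaxed molecules on each side? Again starting from the optimisation level, the step has a reaction energy of -30.7 kcal/mol in electronic energy between the separate, relaxed molecules of the two sides at B3LYP-D3(BJ)/def2-SVP in the gas phase. The second entry is a reaction energy of -30.0 kcal/mol in electronic energy between the separate, relaxed molecules of the two sides at B3LYP/def2-SVP//B3LYP-D3(BJ)/def2-SVP in the gas phase. Then there is a reaction energy of -28.3 kcal/mol in electronic energy between the separate, relaxed molecules of the two sides at M06-2X/def2-TZVP//B3LYP-D3(BJ)/def2-SVP in the gas phase. The last entry for the two ends is a reaction energy of -27.3 kcal/mol in electronic energy between the separate, relaxed molecules of the two sides at ωB97M-V/def2-TZVP//B3LYP-D3(BJ)/def2-SVP in the gas phase.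

Now the shifts of the barrier, in the same order of levels. The dispersion term has its own entry: at B3LYP-D3(BJ)/def2-SVP, in electronic energy, the D3(BJ) dispersion term lowers the barrier, counted from the separated molecules, by 3.4 kcal/mol. For the next name on my list, set against B3LYP-D3(BJ)/def2-SVP, M06-2X/def2-TZVP//B3LYP-D3(BJ)/def2-SVP raises the barrier, counted from the separated molecules, by 17.3 kcal/mol, both in electronic energy in the gas phase. And for the last name, set against B3LYP-D3(BJ)/def2-SVP, ωB97M-V/def2-TZVP//B3LYP-D3(BJ)/def2-SVP raises the barrier, counted from the separated molecules, by 17.6 kcal/mol, both in electronic energy in the gas phase.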